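In `C[C@@H:7]1[CH:4]=[C:9](c2cccc(F)c2)[CH2:8][S:1]1(=O)=O>>C/[CH:7]=[CH:4]/[C:9](c1cccc(F)c1)=[CH2:8].O=[S:1]=O` the bonds to be broken are C7-S1 and C8-S1, and no bond forms between atoms that were apart. Along the carbon chain, C7-C4 and C9-C8 each rise to a double bond, while C4-C9 drops to a single bond, and sulfur dioxide leaves. The trimethylsiloxy member is drawn the same way, `C[Si](C)(C)O[C:9]1=[CH:4][C@@H:7](C)[S:1](=O)(=O)[CH2:8]1>>C[Si](C)(C)O[C:9](/[CH:4]=[CH:7]/C)=[CH2:8].O=[S:1]=O`, with the same labels on the reacting atoms and the same two bonds to sulfur to be broken.

The one change is the group on C9: a 3-fluorophenyl group in one member, a trimethylsiloxy group in the other. C9 carries neither of the breaking bonds. It is bonded directly to C8, the carbon of C8-S1, and it stands two bonds from C7, through C4. C9 is also the atom shared by C4-C9 and C9-C8. The group thus stands on an atom next to a carbon that gives up its bond to sulfur, and on the atom where two of the changing carbon-carbon bonds meet.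

What does the exchange of this group do to the barrier? What happens at the transition state to C8-S1, the bond beside the change, and to C7-S1, the bond across C4? Where does each reaction end?

Energies are given in electronic energy at ωB97M-V/def2-TZVP//B3LYP-D3(BJ)/def2-SVP in the gas phase and a barrier is counted from the reactant at its lowest located minimum, unless something else is named. Between the two members, the calculation finds that going from the trimethylsiloxy member to the 3-fluorophenyl member raises the barrier in electronic energy above the reactant at its lowest located minimum at ωB97M-V/def2-TZVP//B3LYP-D3(BJ)/def2-SVP in the gas phase by 2.9 kcal/mol, from 29.4 kcal/mol to 32.3 kcal/mol.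

Now the transition states, and the two bonds to sulfur. By bond order is meant the Wiberg bond order in the IAO basis, at B3LYP-D3(BJ)/def2-SVP. Which of the two bonds has come further with the 3-fluorophenyl group in place? C7-S1 is further along than C8-S1 at the transition state of the 3-fluorophenyl member. And with the trimethylsiloxy group in its place? At the transition state of the trimethylsiloxy member, C7-S1 is further along than C8-S1.

How far has each bond come, and how evenly do the two change, when the members are set side by side? The two members are about the same in the mean share of their change in bond order that the two breaking bonds have made, the share of its change in bond order that C7-S1 has made, the share of its change in bond order that C8-S1 has made and the synchronicity, all at the transition state. Along the path as a whole, the transition state is central in both members.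

Each reaction ends in a diene and sulfur dioxide, and the reaction energy in electronic energy between the separate, relaxed molecules of the two sides at ωB97M-V/def2-TZVP//B3LYP-D3(BJ)/def2-SVP in the gas phase for the trimethylsiloxy member, 16.6 kcal/mol, is lower than that for the 3-fluorophenyl member, 18.0 kcal/mol.

How far does the effect on the barrier hang on the method? In the calculation, the barrier in electronic energy above the reactant at its lowest located minimum at B3LYP-D3(BJ)/def2-SVP in the gas phase for the trimethylsiloxy member, 15.1 kcal/mol, is lower than that for the 3-fluorophenyl member, 19.4 kcal/mol.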